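`O=[S:9](c1ccoc1)c1ccoc1.C[C:7](=[O:1])[O:2][OH:5]`

S9 of the sulfoxide bears an oxo oxygen and two furan rings, each joined to it through a ring carbon; C7 of the peracid bears a methyl group, the carbonyl oxygen O1 and the peroxide oxygen O2, and O2 is joined to O5, which carries H5. The step is drawn as `O=[S:9](c1ccoc1)c1ccoc1.C[C:7](=[O:1])[O:2][OH:5]>>O=[S:9](c1ccoc1)(c1ccoc1)=[O:5].C[C:7]([OH:1])=[O:2]`. The step drawn here, read from left to right, is an oxidation of a sulfoxide to a sulfone by a peracid. The barrier is computed for the neutral sulfoxide and the neutral peracid in the gas phase, so it gives no rate, and this step alone does not show how a sulfoxide compares with its sulfide. Both reactants are drawn neutral, with no formal charge on any atom, and S9 is drawn with a double bond to its oxo oxygen. Each furan ring has five ring atoms, four carbons and one oxygen, and one further carbon separates the attachment carbon from the ring oxygen. Two bonds form, S9-O5 and H5-O1, and two break, O5-O2 and O5-H5. The oxygen that arrives on sulfur is O5, the outer atom of the peroxide link, and it parts from both of its partners in the peracid. H5 passes from O5 to O1, two oxygens with O2 and C7 lying between them in the chain. At C7, O2-C7 rises to a double bond and C7-O1 drops to a single bond. New in the products are a second oxo oxygen on S9, namely O5, and a hydroxyl group on C7 in acetic acid, made of O1 and H5. Gas phase, electronic energies, barriers from the separated molecules; the geometries come from B3LYP-D3(BJ)/def2-SVP. The barrier of this step: 3.5 kcal/mol at B3LYP-D3(BJ)/def2-SVP; 17.1 kcal/mol at ωB97M-V/def2-TZVP; the move, +13.6 kcal/mol. Its class, 44 steps computed alike, has a median of +11.9 kcal/mol for that change, with eight of ten from +11.0 kcal/mol to +13.0 kcal/mol: this step lies over the upper end of that span. The rule to carry over to a next step of this class computed alike: barrier at B3LYP-D3(BJ)/def2-SVP plus the class's median gives the barrier at ωB97M-V/def2-TZVP, within 1.1 kcal/mol for eight of ten or more of the steps counted. Taken as it is, this step's barrier at B3LYP-D3(BJ)/def2-SVP misses the one at ωB97M-V/def2-TZVP by 13.6 kcal/mol; once the median is added the distance is 1.7 kcal/mol (the sum: 15.4 kcal/mol): outside the allowance. This step is itself among the 44 steps counted.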